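`CC(=O)[N-:9][N+:5](C)=[CH2:7].C1CC1[CH:2]=[CH2:3]`

The forecaster thought at once of a ring closure in which the three-atom unit C7, N5, N9 of one molecule adds across the C3-C2 double bond of the other. Let us put the structures on the board before we follow that thought. The whole step is `CC(=O)[N-:9][N+:5](C)=[CH2:7].C1CC1[CH:2]=[CH2:3]>>CC(=O)[N:9]1[N:5](C)[CH2:7][CH2:3][C@@H:2]1C1CC1`, and partner A is `[CH2:7]=[N+:5](C)[N-:9]C(C)=O`, which bears N5, C7 and N9, and partner B is `[CH2:3]=[CH:2]C1CC1`, which bears C2 and C3. As drawn, N5 carries the formal positive charge and a methyl group, N9 carries the formal negative charge and the acetyl group, and C7 is a methylene end. On the alkene, C3 is the unsubstituted end and C2 bears the cyclopropyl ring. C7-C3 forms and N9-C2 forms, so a five-membered ring with two adjacent nitrogens closes.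

Now the reasoning from the structures alone. The forecaster reasoned that C7 would be the electrophilic end of the three-atom unit, since it is attached to the cationic nitrogen. It reasoned that N9 would be a dampened nucleophile, since the acetyl group should spread out its negative charge. The forecaster argued that the cyclopropyl group should push electron density of the alkene toward C3. From this it expected the carbon-carbon contact to be the tighter of the two at the saddle point, and it expected the nitrogen-carbon contact to stay clearly longer. For the energy, the forecaster judged that an alkene without an activating group and a stabilised acylated partner should give a moderate electronic barrier. It thought that bringing two molecules into one would add to the free energy on top of that. As for the place on the reaction coordinate, the forecaster pictured a saddle point that would be neither reactant-like nor product-like.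

We turn to the geometry of the endo saddle point. The optimised structure has a C7-C3 distance of 2.08 Å at the transition state, against a C7-C3 distance of 1.53 Å at the product end of the path. On this carbon-carbon contact, the blind forecast of 2.15 Å for C7-C3 at the transition state was 0.07 Å too long, which counts as a hit. The other new contact shows an N9-C2 distance of 2.47 Å, and it ends as an N9-C2 distance of 1.48 Å at the product end of the path. The blind forecast of 2.50 Å for N9-C2 at the transition state was 0.03 Å too long, which counts as a hit.

The motion along the reaction coordinate is next on the board. The saddle point carries a single imaginary frequency of 381i cm-1, and within that mode C7-C3 makes up 77% of the stretching of the two forming bonds in the imaginary mode.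

What does it cost to get there? A word on conventions: the level is ωB97M-V/def2-TZVP//B3LYP-D3(BJ)/def2-SVP in the gas phase and the energies are given in free energy (harmonic, 1 M), unless something else is named; a barrier is counted from the separated molecules. We split the electronic climb into its parts. Bending the two molecules into their saddle-point shapes takes an electronic distortion energy of partner A of 16.2 kcal/mol at B3LYP-D3(BJ)/def2-SVP in the gas phase and an electronic distortion energy of partner B of 9.1 kcal/mol at B3LYP-D3(BJ)/def2-SVP in the gas phase. Against that stands an electronic interaction energy of -19.7 kcal/mol between the two distorted partners at the transition state at B3LYP-D3(BJ)/def2-SVP in the gas phase. What remains is a barrier in electronic energy above the separated molecules at B3LYP-D3(BJ)/def2-SVP in the gas phase that comes to 5.7 kcal/mol. Beyond the saddle point the ring closure comes with a -33.6 kcal/mol reaction energy in free energy (harmonic, 1 M) between the separate, relaxed molecules of the two sides at ωB97M-V/def2-TZVP//B3LYP-D3(BJ)/def2-SVP in the gas phase. For the climb itself the calculation finds a barrier in free energy (harmonic, 1 M) above the separated molecules at ωB97M-V/def2-TZVP//B3LYP-D3(BJ)/def2-SVP in the gas phase that comes to 23.2 kcal/mol. Here the blind forecast of 24.5 kcal/mol for the barrier in free energy (harmonic, 1 M) above the separated molecules at ωB97M-V/def2-TZVP//B3LYP-D3(BJ)/def2-SVP in the gas phase was 1.3 kcal/mol too high, which counts as a hit.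

How far have the bonds come at this point? For the bookkeeping, by bond order is meant the Wiberg bond order in the IAO basis, by charge the IAO charge, at B3LYP-D3(BJ)/def2-SVP. We find that C7-C3 has covered 45% of the way to its product bond order at the transition state, while N9-C2 has covered 23% of the way to its product bond order. The two bonds that give up their double-bond character show a bond order of 1.33 for C7-N5 and a bond order of 1.50 for C3-C2. In the computed bond orders, on average the two forming bonds stand at 34% of their change in bond order. Regarding the place on the path, the blind forecast that the transition state would be central does not hold: the transition state is early.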